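The structures come first: `c1c([C@@H](c2ccc(C)s2)c2oc(cc(=O)c2O)C[OH:9])cccc1.n1(c[n+:2]([C:8](C)=O)cc1)C.CC([C:7](=O)[O-:3])C>>c1cc(ccc1)[C@H](c1oc(cc(=O)c1O)C[O:9][C:8](C)=O)c1sc(cc1)C.CC(C)[C:7](=O)[OH:3].c1cn(C)c[n:2]1`.

The forecaster thought that the acetyl carbon C8 on the cationic ring would be very electrophilic. It reasoned that the positively charged ring should be an excellent leaving group. The forecaster saw the drawings, the changing bonds, the method and what was asked, and no number.

In kind, the step is an acyl transfer from an acyl imidazolium ion to an alcohol, with a carboxylate taking the proton. O9 and H9 belong to the hydroxymethyl group of the substrate. O3 belongs to the isobutyrate, and N2 is the ring nitrogen that bears the acetyl group in the acetyl methylimidazolium.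

How high should the barrier be? The forecaster reasoned that the carboxylate would be a strong base in the gas phase. It inferred that the hydroxyl group would become alkoxide-like as its oxygen drew close to C8. Both points should press the barrier down. The forecaster reasoned that a tight ion pair would be well stabilised, and that this would raise the barrier somewhat. It expected the barrier to stay clear of zero because the carbonyl would have to pyramidalise and the ion pair would have to reorganise.

What should happen to the bond to the leaving ring? The forecaster judged that the departure of the imidazole would come after attack and deprotonation. It expected C8-N2 to be stretched only moderately at the saddle point.

And the proton? The forecaster expected O9-H9 to be clearly lengthened at the saddle point. It reasoned that O9 would gain alkoxide character there. It pictured the proton as roughly shared between O9 and O3 and slightly closer to O9.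

What does the calculation say on the energy? The energies and geometries stem from a neural network potential, OrbMol v2. The potential approximates ωB97M-V with def2-TZVPD. A small network taught on like steps at the potential's target DFT level adjusted the electronic energies and left the geometries unchanged. Values are gas-phase electronic energy, counted from the minimum at the start of the path; at the reactant end the molecules lie together as one complex. The step as drawn has an energy of reaction of -10.0 kcal/mol between the path's two minima, the products staying together as one complex. The computation finds a barrier of 8.0 kcal/mol. The blind guess of 12.0 kcal/mol for the barrier lies 4.0 kcal/mol over the calculated value. Just one starting conformer and arrangement of the partners was followed.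

Which contact joins the substrate to the acetyl group? GFN2-xTB supplied the bond orders, of Wiberg's kind. The computed structure shows O9-C8 at 2.03 Å at the saddle point beside O9-C8 with a bond order of 0.28. For comparison, the computed product has O9-C8 at 1.38 Å at the product end of the path.

What does the isobutyrate show? Its oxygen O3 meets H9 in the computed saddle point with H9-O3 measuring 1.12 Å at the saddle and H9-O3 with a bond order of 0.56. The product side has an H9-O3 length of 0.98 Å at the end of the path. Inside the carboxylate group the calculation puts C7-O3 with a bond order of 1.30 in the transition state.

Now the bond to the leaving ring. The computed structure carries C8-N2 with a bond order of 0.85. Its length appears as a C8-N2 distance of 1.45 Å at the start of the path and a C8-N2 distance of 1.50 Å in the transition state. The guess of 1.70 Å for C8-N2 is 0.20 Å longer than the calculated value.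

Last comes the bond that gives up the proton. The calculation returns O9-H9 with a bond order of 0.27. Two lengths place it: an O9-H9 distance of 1.00 Å at the path's start and an O9-H9 distance of 1.32 Å in the transition state. The guess of 1.20 Å for O9-H9 is 0.12 Å shorter than the calculated value. The guess that the proton would sit slightly closer to O9 does not hold: at the computed saddle point it lies closer to O3. Electronic energies include no zero-point energy, while a hydrogen moves in this step. At the end of this path the imidazole has left the carbon; a shallow tetrahedral adduct on the way is not ruled out at the reference level.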